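In `[H]/N=[N:4]\[CH2:7][CH:9](N)[OH:8]` the carbon C9 carries three groups besides its hydrogen: an amino group, the hydroxyl oxygen O8 and the methylene carbon C7. C7 in turn is bonded to N4, one end of a diazene unit whose other nitrogen bears a hydrogen. The products are `N[CH:9]=[CH2:7]` and `[H]/N=[N:4]\[OH:8]`. To get there, C9-O8 breaks, C7-N4 breaks and O8-N4 forms, while C9-C7 rises to a double bond. The four reacting atoms C7, C9, O8 and N4 close a ring of four atoms at the transition state.

From the structures alone, a forecaster expected the amino group on C9 to push its lone pair toward the carbon as the bond to oxygen stretches. The forecaster reasoned that departure of the hydroxyl oxygen from C9 would therefore be the easiest opening motion. The forecaster thought that the methylene carbon, having no such help, would hold on to its nitrogen for longer. It reasoned that the new bond from oxygen to nitrogen would come only after the cleavage at C9, so that the path would run in two stages through a single saddle point. The forecaster judged that much of the geometric change would already be done at the saddle point, and it thus expected a late transition state. The forecaster argued that the tight four-membered arrangement and the separation of charge in the absence of a solvent would make the climb costly.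

Two conventions are needed to follow the path. For the energies, unless something else is named, an energy here is an electronic energy at B3LYP-D3(BJ)/def2-SVP in the gas phase, and a barrier is counted from the minimum at the reactant end of the path. For the bonds, the bond orders are of Wiberg's kind, in the IAO basis.

The place to look at the reactant end is the distance between O8 and N4 and the state of the two bonds that are to be cut. The calculation gives that at 2% of the stretch of the path in which the bonds change the electronic energy at B3LYP-D3(BJ)/def2-SVP in the gas phase is 18.8 kcal/mol above the minimum at the reactant end of the path, with O8-N4 at 2.26 Å (bond order 0.04), C7-N4 at 1.51 Å (0.98), C9-O8 at 1.57 Å (0.84).

Next comes the top of the path. Its position is a question of how the bond changes stand there, and the calculation gives that the transition state lies at 49% of the stretch of the path in which the bonds change. On this position, the blind forecast that the transition state would be late does not hold: judged by how far the bond changes have come, the transition state is central.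

How high is that point? The calculation gives a barrier of 76.6 kcal/mol in electronic energy above the minimum at the reactant end of the path at B3LYP-D3(BJ)/def2-SVP in the gas phase. A single-point energy on the same geometry gives a barrier of 87.3 kcal/mol in electronic energy above the minimum at the reactant end of the path at ωB97M-V/def2-TZVP//B3LYP-D3(BJ)/def2-SVP in the gas phase. On the height, the blind forecast of 48.0 kcal/mol for the barrier in electronic energy above the minimum at the reactant end of the path at B3LYP-D3(BJ)/def2-SVP in the gas phase came out 28.6 kcal/mol too low.

Do the three bonds change one after the other or in a single sweep? For the bond at the carbon that bears the amino group, the calculation gives that C9-O8 is half changed at 36% of the stretch of the path in which the bonds change. For the bond at the methylene carbon, C7-N4 is half changed at 48% of that stretch, and for the new bond, O8-N4 is half changed at 54% of that stretch. On the sequence, the blind forecast that C9-O8 would change before O8-N4 along the path has the numbers leaning its way: they put C9-O8 ahead, though not by enough on every measure for a firm call. On the form of the path, the forecast that the path would run in two stages does not hold: along the path the bonds change in one stage.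

What remains is the product end, where the thing to look at is the contact between O8 and N4 and the separation of the two carbon atoms from their former partners. The calculation gives that at 99% of the stretch of the path in which the bonds change the electronic energy at B3LYP-D3(BJ)/def2-SVP in the gas phase is 42.9 kcal/mol above the minimum at the reactant end of the path, with O8-N4 at 1.47 Å (bond order 0.94), C7-N4 at 2.56 Å (0.04), C9-O8 at 2.62 Å (0.01).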